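`CC/[N:3]=[CH:1]/[C:7]1=[C:9]([CH3:5])CCC1`

What happens, bond by bond and in energy, when the hydrogen H5 moves from the methyl carbon to the nitrogen in `CC/[N:3]=[CH:1]/[C:7]1=[C:9]([CH3:5])CCC1>>CC[NH:3]/[CH:1]=[C:7]1/CCC[C:9]1=[CH2:5]`?

C5 is a methyl carbon on the ring carbon C9. C9 is double-bonded to the ring carbon C7, and C7 carries the imine carbon C1. C1 is double-bonded to N3, and N3 bears an ethyl group. The ring as drawn has five members. The drawing fixes the changes: H5-N3 forms and H5-C5 breaks. C5-C9 rises to a double bond, C7-C1 rises to a double bond, C9-C7 drops to a single bond and C1-N3 drops to a single bond.

The step drawn here, read from left to right, is a [1,5] sigmatropic shift of hydrogen from a methyl group, cis to the imine carbon and facing the lone pair of nitrogen, to the nitrogen of a 1-azadiene, giving a dienamine.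

From these structures the forecaster reasoned that H5 would slide between the two ends of a single conjugated chain. The forecaster argued that nothing would stagger the two bonds along the path. It expected H5-C5 to lengthen as H5-N3 built up in one concerted motion. That motion should give a path with a single stage and no intermediate. The forecaster judged the step close to thermoneutral. Such a balanced profile should put the transition state near the midpoint. The forecaster reasoned that the hydrogen would have to move over a long distance. It reasoned that a nitrogen at the end of the chain would ease the barrier somewhat compared with an all-carbon chain.

Now to the path. For the energies along it, unless something else is named, barriers are counted from the minimum at the reactant end of the path and given in electronic energy, in the gas phase, at B3LYP-D3(BJ)/def2-SVP. For the bonds, charges are IAO charges and bond orders are Wiberg bond orders in the IAO basis.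

The atoms to watch on the climb are H5, C5 and N3. 26% of the way along the stretch of the path in which the bonds change, the electronic energy at B3LYP-D3(BJ)/def2-SVP in the gas phase lies 19.5 kcal/mol above the minimum at the reactant end of the path; H5-N3 measures 1.61 Å (bond order 0.17), H5-C5 measures 1.16 Å (0.74).

Where does the transition state lie on this stretch? The transition state comes at 43% of the stretch of the path in which the bonds change. The blind forecast that the transition state would be central holds: at the transition state the two forming and breaking bonds stand, on average, at 51% of their change in bond order; under 40% counts as early and over 60% as late, so it is central; the per cent of the stretch measures something else, the place on the way.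

How high is that saddle point? The calculation gives a 31.2 kcal/mol barrier above the minimum at the reactant end of the path, in electronic energy at ωB97M-V/def2-TZVP//B3LYP-D3(BJ)/def2-SVP in the gas phase. Beside it stands a 27.4 kcal/mol barrier above the minimum at the reactant end of the path, in electronic energy at B3LYP-D3(BJ)/def2-SVP in the gas phase. The blind forecast of 33.0 kcal/mol for the barrier in electronic energy above the minimum at the reactant end of the path at B3LYP-D3(BJ)/def2-SVP in the gas phase was 5.6 kcal/mol too high.

Do H5-C5 and H5-N3 change together or one after the other? At the transition state, H5-C5 and H5-N3 are about equally far along. The blind forecast that the two bonds would change together along the path is left without a verdict here.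

As for the shape of the path, the forecast that the path would run in one stage holds: the path has a single stage.

On the descent, the bond to watch is H5-N3. 52% of the way along the stretch of the path in which the bonds change, the electronic energy at B3LYP-D3(BJ)/def2-SVP in the gas phase lies 24.7 kcal/mol above the minimum at the reactant end of the path; H5-N3 measures 1.18 Å (bond order 0.62), H5-C5 measures 1.55 Å (0.27). The point at 52% of that stretch is not the path's end: its energy stands 20.0 kcal/mol above the minimum at the product end of the path. The step as a whole carries a 4.7 kcal/mol reaction energy between the minima at the two ends of the path, in electronic energy at B3LYP-D3(BJ)/def2-SVP in the gas phase. At this level, the step is more uphill than the forecaster's guess of close to thermoneutral.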